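`CN(C=O)[C:4](O)([OH:9])[CH3:7]`

Which bonds have to be made and broken among C4, O9, H9 and C7? The step is drawn as `CN(C=O)[C:4](O)([OH:9])[CH3:7]>>CN(C=O)[C:4](O)=[O:9].[CH4:7]`.

A carbon-hydrogen bond forms, a carbon-carbon bond breaks, a hydrogen-oxygen bond breaks and a carbon-oxygen single bond becomes a double bond: this step and the other members of its class, steps that start from one molecule, taken from two public data sets and computed anew, share this pattern of bonds. For the class it counts which bonds change and which of them share an atom, nothing else in the molecule; no member has more than 10 non-hydrogen atoms.

What does the step start from? It starts from one uncharged molecule with a nitrogen that carries a methyl group, a formyl group and C4. C4 has four single bonds: to this nitrogen, to the methyl carbon C7, to O9, which bears H9, and to the oxygen of a second hydroxyl group. C7 bears three hydrogens.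

What happens to H9? C7-H9 forms and O9-H9 breaks, which takes H9 from oxygen to carbon.

What happens at C4? In the same step, C4-C7 breaks and C4-O9 rises to a double bond.

How are the reacting atoms arranged at the saddle point? C4, O9, H9 and C7 form a ring of four atoms there.

What comes out? Two molecules come out: methane, `[CH4:7]`, with H9 as the fourth hydrogen on C7, and the carbamic acid `CN(C=O)[C:4](=[O:9])O`, whose C4 now bears O9 as a carbonyl oxygen.

Both barriers count from the minimum at the reactant end of the path, at B3LYP-D3(BJ)/def2-SVP in the gas phase, with geometries and harmonic frequencies of that level; in this class one molecule passes through the saddle point. Zero-point energy is what a molecule's vibrations keep at absolute zero; a barrier takes in its change from starting point to saddle point. The electronic barrier of this step, 66.0 kcal/mol, becomes 60.4 kcal/mol with zero-point energy: the correction amounts to -5.6 kcal/mol. Over 191 counted steps of the class: a median correction of -4.9 kcal/mol, -5.7 kcal/mol to -3.9 kcal/mol for four in five; this step's correction lies inside that range. A margin of 1.0 kcal/mol around the electronic barrier less 4.9 kcal/mol took in at least four in five of these steps: keep it for a further step. For this step the median correction gives 61.1 kcal/mol, the computed barrier 60.4 kcal/mol: a gap of 0.7 kcal/mol, inside the margin.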